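`COC(=O)[C:1]#[N+:5][N-:8]C.C[C:2]#[C:9]c1ccco1`

The ring to keep in view is the one at the saddle point: five reacting atoms, with C1, N5 and N8 from one molecule and C2 and C9 from the other, as the labels show in `COC(=O)[C:1]#[N+:5][N-:8]C.C[C:2]#[C:9]c1ccco1>>COC(=O)[c:1]1[n:5][n:8](C)[c:9](-c2ccco2)[c:2]1C`.

Reading the left side, note to self: C1 carries the ester group and is triply bonded to N5, which has a formal plus charge. N5 is joined to N8, which has a formal minus charge and carries a methyl group. In the other molecule, C2 carries a methyl group, C9 carries the furan ring, and a triple bond joins the two carbons. Two bonds form: C1-C2 is one, and N8-C9 closes the ring. The product has a five-membered ring with no formal charges left, and the ester, methyl and furan groups all stay on their atoms.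

The step drawn here, read from left to right, is a 1,3-dipolar cycloaddition of a nitrile imine to an alkyne.

The saddle point and the minima on both sides were optimised at B3LYP-D3(BJ)/def2-SVP, and every other level in these notes is a single point on those geometries. Open questions: how high is the barrier at each level, how many kcal/mol separate each level from the geometry's own, and what does the energy between the two sides come to? Before any number, the convention: what follows is electronic energy at B3LYP-D3(BJ)/def2-SVP in the gas phase wherever nothing else is named, with each barrier counted from the separated molecules.

My starting figure for the barrier is a barrier of 4.8 kcal/mol at B3LYP-D3(BJ)/def2-SVP in the gas phase, in electronic energy, above the separated molecules. Four other levels to go through. Three of them share one basis set, and the remaining one has a basis set of its own; that one goes first. Its single point gives a barrier of 11.9 kcal/mol at B3LYP/6-31G(d)//B3LYP-D3(BJ)/def2-SVP in the gas phase, in electronic energy, above the separated molecules. Now the three on the shared basis set, one functional name after another. The first entry is a barrier of 7.5 kcal/mol at PBE0-D3(BJ)/def2-TZVP//B3LYP-D3(BJ)/def2-SVP in the gas phase, in electronic energy, above the separated molecules. Next comes a barrier of 11.4 kcal/mol at M06-2X/def2-TZVP//B3LYP-D3(BJ)/def2-SVP in the gas phase, in electronic energy, above the separated molecules. The last entry is a barrier of 11.3 kcal/mol at ωB97X-D/def2-TZVP//B3LYP-D3(BJ)/def2-SVP in the gas phase, in electronic energy, above the separated molecules.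

Now the other end of the step: what separates the two sides? The starting figure here is a reaction energy of -112.0 kcal/mol at B3LYP-D3(BJ)/def2-SVP in the gas phase, in electronic energy, between the separate, relaxed molecules of the two sides. Keeping the order of levels from above, the first entry is a reaction energy of -102.5 kcal/mol at B3LYP/6-31G(d)//B3LYP-D3(BJ)/def2-SVP in the gas phase, in electronic energy, between the separate, relaxed molecules of the two sides. Then comes a reaction energy of -113.9 kcal/mol at PBE0-D3(BJ)/def2-TZVP//B3LYP-D3(BJ)/def2-SVP in the gas phase, in electronic energy, between the separate, relaxed molecules of the two sides. Next stands a reaction energy of -109.5 kcal/mol at M06-2X/def2-TZVP//B3LYP-D3(BJ)/def2-SVP in the gas phase, in electronic energy, between the separate, relaxed molecules of the two sides. The list closes with a reaction energy of -111.2 kcal/mol at ωB97X-D/def2-TZVP//B3LYP-D3(BJ)/def2-SVP in the gas phase, in electronic energy, between the separate, relaxed molecules of the two sides.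

Back to the barrier, to write down the shifts from the geometry's own level, in the same order as before. For the level with the separate basis set, set against B3LYP-D3(BJ)/def2-SVP, B3LYP/6-31G(d)//B3LYP-D3(BJ)/def2-SVP raises the barrier, counted from the separated molecules, by 7.1 kcal/mol, both in electronic energy in the gas phase (this shift includes the effect of dropping the dispersion correction). On to the shared basis set. Here set against B3LYP-D3(BJ)/def2-SVP, PBE0-D3(BJ)/def2-TZVP//B3LYP-D3(BJ)/def2-SVP raises the barrier, counted from the separated molecules, by 2.7 kcal/mol, both in electronic energy in the gas phase. For the next name on my list, set against B3LYP-D3(BJ)/def2-SVP, M06-2X/def2-TZVP//B3LYP-D3(BJ)/def2-SVP raises the barrier, counted from the separated molecules, by 6.6 kcal/mol, both in electronic energy in the gas phase. And for the final name, set against B3LYP-D3(BJ)/def2-SVP, ωB97X-D/def2-TZVP//B3LYP-D3(BJ)/def2-SVP raises the barrier, counted from the separated molecules, by 6.5 kcal/mol, both in electronic energy in the gas phase.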